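The cyclopropyl member: `CC(C)(C1CC1)[C:6]#[CH:9].C[S:2][OH:8]>>CC(C)(C1CC1)[C:6](=[CH2:9])[S@:2](C)=[O:8]`. The ethyl member: `CCC(C)(C)[C:6]#[CH:9].C[S:2][OH:8]>>CCC(C)(C)[C:6](=[CH2:9])[S@:2](C)=[O:8]`. The two reactions drawn here belong to one class: read from left to right, each is a syn addition of a sulfenic acid to an alkyne over five centres, giving the vinyl sulfoxide.

Both members share the same sulfenic acid, methanesulfenic acid, and the same reacting atoms. In the acid, S2 carries a methyl group and O8, and O8 carries H8. The alkyne in each member is terminal: C6 and C9 are joined by the triple bond, C9 bears one hydrogen, and C6 bears a quaternary carbon. Two bonds form, C9-H8 and C6-S2, and O8-H8 breaks. C9-C6 is drawn triple in the alkyne and double in the product. The quaternary carbon carries two methyl groups in both members, and its fourth substituent is the one group that is changed: a three-membered ring in the cyclopropyl member, an open chain of two carbons in the ethyl member. This group is attached to the quaternary carbon, and the quaternary carbon is bonded to C6. One carbon thus lies between the group and C6. Each product is a vinyl sulfoxide: C6 carries S2 and the quaternary carbon and is double-bonded to C9, a methylene end that holds the former H8 and the alkyne's original hydrogen. S2 holds the methyl group, C6 and O8, with O8 drawn doubly bonded.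

No lower barrier is named where the two lie within 1.0 kcal/mol; all barriers here come from one level, B3LYP-D3(BJ)/def2-SVP, in the gas phase; a barrier means, for both members, the height above the separated molecules; the geometries come from B3LYP-D3(BJ)/def2-SVP for both kinds of energy, the harmonic frequencies from the same level; a free energy here means 298.15 K and an ideal gas at 1 atm for every molecule; from two separated molecules a barrier in free energy also counts the free motion that is lost when the two move as one at the saddle point, which the electronic energy leaves out. In electronic energy one finds a barrier of 7.4 kcal/mol for the cyclopropyl member and of 6.5 kcal/mol for the ethyl member; with 0.9 kcal/mol between the two, the barriers are too close to call. The cyclopropyl member comes to a barrier of 18.8 kcal/mol in free energy, the ethyl member to one of 17.2 kcal/mol; between the two lies a gap of 1.6 kcal/mol, the ethyl member being the lower. With the change of the kind of energy the cyclopropyl member's barrier moves by +11.4 kcal/mol and the ethyl member's by +10.7 kcal/mol; taken as the ethyl member's barrier less the cyclopropyl member's, the gap is -0.9 kcal/mol in electronic energy and -1.6 kcal/mol in free energy, a move of 0.7 kcal/mol. Among 212 counted pairs that 169 reactions of the class form, the median size of a barrier's move is 10.8 kcal/mol, that of a gap's move 0.3 kcal/mol; 0.7 kcal/mol or less holds for eight of ten gaps; where the gap is called in electronic energy, in 99 pairs, the order holds in free energy in 86, turns in none and is too close to call in 13; this pair is one of those counted. For a further pair of this class, the gap in electronic energy carries over to free energy as it is, within 0.7 kcal/mol in eight cases of ten; against a gap's 0.3 kcal/mol, a barrier's own median move is 10.8 kcal/mol: twice as much or more; how true the harmonic treatment is lies outside these numbers. Worked on this pair: a move of 0.7 kcal/mol, within the 0.7 kcal/mol that eight of ten keep; and an order that cannot be called in electronic energy is called in free energy: the lower barrier is the ethyl member's.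

How often such an estimate holds was counted on some computed cases of the class; for further cases it may hold less often.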